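Student: What has to happen in `[H]/N=[CH:8]/[CH:3](C)[C:9](=[O:4])[N:2](C)O` for it to give `C[CH:3]=[C:9]=[O:4]` and `[H]/N=[CH:8]/[N:2](C)O`, and how high is the barrier?

Tutor: Read the drawing before anything else. C3 carries a methyl group and is bonded to two carbons, the imine carbon C8 and the carbonyl carbon C9. C9 bears the oxygen O4 and the nitrogen N2, and N2 carries a methyl group and a hydroxyl group. In the products N2 sits on C8, and C3, C9 and O4 are left as the ketene. So N2-C8 forms, while C3-C8 breaks and N2-C9 breaks. C3-C9 rises to a double bond. The reacting atoms C3, C8, N2 and C9 form a ring of four atoms at the transition state.

What would one expect from the structures alone? The forecaster reasoned that an exchange of two single bonds in so small a ring should be costly. It thought that the lone pair on N2 could reach for C8 and ease the cost somewhat. The forecaster argued that the hydroxyl group on N2 would weaken the amide bond, and that O4 would assist its cleavage. It reasoned that C3-C8 could stay partly intact while C8 took on extra bonding. The forecaster therefore expected N2-C9 to be strongly stretched at the saddle point and C3-C8 only moderately stretched, with N2-C9 the further along of the two.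

The saddle point and the energies are the RGD1 data set's: electronic energies at B3LYP-D3/TZVP in the gas phase, each side as the set optimised it, each molecule on its own. The set assigned the saddle point to this reaction with a trained classifier and reports no path followed from it at a DFT level. Bond orders (Wiberg, IAO basis) and IAO charges are ours, at B3LYP-D3(BJ)/def2-SVP on the set's geometries.

The optimised saddle point has 1.68 Å for N2-C8 and 1.91 Å for C3-C8 and 1.56 Å for N2-C9 at the transition state. For the amide bond, the forecast of 2.20 Å for N2-C9 came out 0.64 Å too long. The forecast of 1.75 Å for C3-C8 came out 0.16 Å too short. How far has each bond come in bond order? The shares are these: N2-C8 has made 54% of its change in bond order, C3-C8 has made 46% of its change in bond order, and N2-C9 has made 37% of its change in bond order. Now the two breaking bonds set side by side: the blind forecast that N2-C9 would be further along than C3-C8 at the transition state has the numbers leaning against it: they put C3-C8 ahead, though not by enough on every measure for a firm call. As for the place of the saddle point between the two sides, the transition state is central.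

Then the energies. The calculation finds a barrier of 72.5 kcal/mol above the reactant. The blind forecast of 66.0 kcal/mol for the barrier came out 6.5 kcal/mol too low. Comparing the two sides gives a reaction energy of 36.1 kcal/mol. The way back has a 36.4 kcal/mol reverse barrier above the separate products.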